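`CC(C)O[C@H]1C[C@:9]2(C)[N:7]=[N:5][C@H:4]1[N:3]=[N:6]2`

What can be read off the drawing before anything is computed? C9 carries a methyl group, and its carbon neighbour in the ring is the methylene carbon. C4 carries a hydrogen, and its carbon neighbour is the ring carbon that bears the isopropoxy group. Each of these two carbons also holds two nitrogens: C9 is bonded to N6 and N7, C4 to N3 and N5. Two bridges of doubly bonded nitrogens, N3 with N6 and N5 with N7, therefore span the same pair of carbons, and a two-carbon bridge spans them as well.

The step as drawn is `CC(C)O[C@H]1C[C@:9]2(C)[N:7]=[N:5][C@H:4]1[N:3]=[N:6]2>>CC(C)O[C@H]1C[C:9](C)=[N:7][N:5]=[CH:4]1.[N:3]#[N:6]`. The step drawn here, read from left to right, is a retro-Diels-Alder loss of dinitrogen from the bicyclic adduct of an azine and an alkene.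

What must change can be listed from the two sides of that arrow. C9-N6 and N3-C4 break, and N6-N3 rises to a triple bond as the pair leaves as dinitrogen. C9-N7 and C4-N5 rise to double bonds, and N5-N7 drops to a single bond. The ring left behind has six atoms: C9, N7, N5, C4 and the two carbons of the remaining bridge. A drawing gives atoms and bonds, and it gives no timing and no height.

What should one make of this before any number comes in? The forecaster argued that these changes form an allowed pattern of six electrons, so the path should run through a single transition state in one stage. The forecaster reasoned that the release of dinitrogen and the formation of a conjugated ring would supply a very large driving force. The forecaster concluded that the transition state should therefore be early. The forecaster judged the two breaking bonds to be unequal. The forecaster reasoned that the fully substituted C9 could better support developing positive or radical-like character, and C9-N6 was expected to change before N3-C4. The forecaster also expected a facile loss of dinitrogen and guessed a figure for the barrier.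

Those are arguments, and what has to be known to test them? The height of the climb, the place of its top, and the way the bonds change along the path. Terms come before numbers. Unless something else is named, an energy here is an electronic energy at B3LYP-D3(BJ)/def2-SVP in the gas phase, and a barrier is counted from the minimum at the reactant end of the path. The bond orders are of Wiberg's kind, in the IAO basis.

Which bonds should a sceptic watch? C9-N6 and N3-C4 are the two that break, so their lengths and bond orders are the ones to look at. Take them on the climb: 25% into the stretch of the path in which the bonds change, the electronic energy at B3LYP-D3(BJ)/def2-SVP in the gas phase stands at 8.6 kcal/mol above the minimum at the reactant end of the path; C9-N6 is 1.79 Å long (bond order 0.60), N3-C4 is 1.74 Å long (0.65).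

One point on the climb leaves the top open. How high is it? The climb comes out as a barrier in electronic energy above the minimum at the reactant end of the path at B3LYP-D3(BJ)/def2-SVP in the gas phase that comes to 8.9 kcal/mol. A second calculation adds a barrier in electronic energy above the minimum at the reactant end of the path at ωB97M-V/def2-TZVP//B3LYP-D3(BJ)/def2-SVP in the gas phase that comes to 11.8 kcal/mol. On the height of the climb: the blind forecast of 20.0 kcal/mol for the barrier in electronic energy above the minimum at the reactant end of the path at B3LYP-D3(BJ)/def2-SVP in the gas phase was 11.1 kcal/mol too high.

Where does the top sit in the stretch of the path that matters here? The transition state lies at 30% of the stretch of the path in which the bonds change. The blind forecast that the transition state would be early does not hold: judged by how far the bond changes have come, the transition state is central.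

And how do the two breaking bonds stand against each other at that top? C9-N6 and N3-C4 are about equally far along at the transition state. A single geometry is one snapshot, so the midpoint of each bond's change is the next thing to ask for. C9-N6 reaches half of its change at 34% of the stretch of the path in which the bonds change. N3-C4 reaches half of its change at 37% of that stretch. As for the sequence, the blind forecast that C9-N6 would change before N3-C4 along the path stays open: the calculation does not settle it.

Is the change one continuous run, or does the path break into parts? The forecast that the path would run in one stage holds: along the path the bonds change in one stage.

Past the top, what remains of the two bonds? Here the point to look at stands close to the close of the stretch: 97% into the stretch of the path in which the bonds change, the electronic energy at B3LYP-D3(BJ)/def2-SVP in the gas phase stands at 19.7 kcal/mol below the minimum at the reactant end of the path; C9-N6 is 2.44 Å long (bond order 0.05), N3-C4 is 2.45 Å long (0.06). The point at 97% of that stretch is not the path's end: its energy stands 15.6 kcal/mol above the minimum at the product end of the path. The whole step has a -35.3 kcal/mol reaction energy in electronic energy between the minima at the two ends of the path at B3LYP-D3(BJ)/def2-SVP in the gas phase.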